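Bonds to make and break, read straight off the reaction: `CC(Cl)=[C:9]=[O:3].O=[C:1]=[CH:2]C(F)(F)F>>C/C(Cl)=[C:9]1\[O:3][C:1](=O)[C@@H:2]1C(F)(F)F`. C2-C9 forms. C1-O3 forms. C2-C1 drops to a single bond, and C9-O3 drops to a single bond. That makes four bonds changing, two of them new, and every other atom in the drawing keeps its neighbours.

Who is who: `CC(Cl)=[C:9]=[O:3]` is a ketene with a methyl group and a chlorine on its terminal carbon; C9 is its central carbon and O3 its oxygen. The other ketene is `O=[C:1]=[CH:2]C(F)(F)F`; C1 is its central carbon and C2 its terminal carbon, and C2 carries one hydrogen and the trifluoromethyl group.

Now atom by atom. C9 starts with two double bonds, one to O3 and one to the carbon with the methyl and the chlorine. That second double bond stays, and in the product it stands outside the ring. C9 gains C2 as a new neighbour and stays joined to O3, now by a single bond. O3 starts as a terminal oxygen and ends as the ring oxygen, bonded to C9 and C1. C1 keeps its own oxygen as a carbonyl group. C2 ends as a stereocentre as drawn, bearing hydrogen, the trifluoromethyl group, C1 and C9.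

Walk round the ring of the product: C9 to O3, O3 to C1, C1 to C2, C2 back to C9. That walk counts four atoms, so the product is a four-membered lactone. Two open ketenes end as one ring in this step. How high is the barrier?

No structure was relaxed in a solvent: each number there rests on single points at the gas-phase geometries and is set against the gas phase; energies are electronic, at B3LYP-D3(BJ)/def2-SVP, the barrier counted from the complex of the two partners; 0.5 kcal/mol or less counts as about the same.

The calculation finds a barrier of 26.6 kcal/mol in the gas phase.

The trifluoromethyl group stays on C2 from start to finish.

With the conductor-like model, acetonitrile lowers the barrier by 2.1 kcal/mol; toluene lowers it by 1.2 kcal/mol.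

With SMD, acetonitrile lowers the barrier by 2.1 kcal/mol; toluene lowers it by 1.0 kcal/mol.

Which of the two continuum models is used, the conductor-like one or SMD, moves the barrier by no more than 0.5 kcal/mol for either solvent.

The methyl group and the chlorine stay on their own carbon, outside the ring.

The charges are IAO charges.

The labelled atoms are C1 and C2 of the trifluoromethyl ketene and C9 and O3 of the chlorine-bearing ketene; at them C2-C9 and C1-O3 form, and C2-C1 and C9-O3 each drop to a single bond.

The labelled atoms bear about as much charge, whatever its sign, at the transition state as at the reactant end of the path.

Take 100 steps computed alike whose labelled atoms bear about as much charge, signs aside, at the transition state: acetonitrile in the conductor-like model lowers the barrier in 54 of them, leaves it about the same in 33 and raises it in 13; this step is among the 54 with the lower barrier; in SMD acetonitrile lowers this step's barrier.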